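How far does the barrier of this step depend on the kind of calculation, and what do I allow for on a next step like it?

Good question, and the way in is the drawing, so look at what sits on the labelled atoms of `C[C:8]1=[CH:3][CH2:1][C@H:5]1C>>C/[C:8]([CH:3]=[CH2:1])=[CH:5]/C`: a methyl group on C8, a second methyl group on the neighbouring C5, one hydrogen on C3 and two hydrogens on C1. As drawn, from left to right, this step is an electrocyclic ring opening of a cyclobutene.

Let us take the reactant slowly. It is a ring of four carbons, with the two methyl groups outside the ring. Inside the ring, C1 is bonded to C3 and C5, and C8 is bonded to C3 and C5. C8 and C3 share the ring's double bond, so the methyl group on C8 stands on an alkene carbon. C1 is a methylene carbon, and C5 is the stereocentre, carrying its hydrogen, its methyl group, C1 and C8. The bond between the two saturated ring carbons, C1-C5, touches neither alkene carbon.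

Now the bonds that change. C1-C5 breaks, and that opens the ring to a chain. C3-C8 drops to a single bond, so C3 and C8 stay joined. What is new in the product, the diene `[CH2:1]=[CH:3]/[C:8](C)=[CH:5]\C`, is a pair of double bonds. C1-C3 rises to a double bond, which leaves C1 as a methylene end and C3 with its one hydrogen. C8-C5 rises to a double bond, which leaves C8 with its methyl group and the branch to C3, and C5 with its hydrogen and methyl group. As drawn, the methyl group on C5 stands cis to the C3 branch across that bond.

Geometries from B3LYP-D3(BJ)/def2-SVP; on them electronic energies in the gas phase, barriers from the reactant at its lowest located minimum. This step's barrier reads 40.7 kcal/mol at B3LYP-D3(BJ)/def2-SVP and 38.6 kcal/mol at B3LYP-D3(BJ)/def2-TZVP, a move by -2.1 kcal/mol. The 208 steps of its class computed alike show -2.1 kcal/mol in the median for that change, eight of ten between -2.4 kcal/mol and -1.6 kcal/mol: this step lies inside that span. Add the class's median to a barrier at B3LYP-D3(BJ)/def2-SVP: in eight of ten or more of these steps the sum lay within 0.5 kcal/mol of the barrier at B3LYP-D3(BJ)/def2-TZVP; on a next step of the class allow for as much. Held against this step: the sum, 38.6 kcal/mol, lies 0.0 kcal/mol from the barrier at B3LYP-D3(BJ)/def2-TZVP, 38.6 kcal/mol: inside the allowance.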